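Student: When I quote a barrier for the loss of propene from `CCCC(=O)C(N)(O)O`, how far does the number depend on the level named beside it?

Tutor: Let us begin with the molecule as drawn, with labels `C[CH2:5][CH2:8][C:2](=O)C(N)(O)O`. C2 is a ketone carbon. On one side it carries a carbon that bears an amino group and two hydroxyl groups. On the other side it is bonded to the methylene carbon C8. C8 is joined to C5, and C5 holds a methyl group and the hydrogen H5.

The products are `NC(O)(O)[CH:2]=O` and `[CH2:8]=[CH:5]C`. To reach them, C8-C2 breaks and C5-H5 breaks. The hydrogen ends on the carbonyl carbon, where C2-H5 forms and leaves an aldehyde. C8-C5 rises to a double bond, which is the double bond of the propene. At the saddle point the reacting atoms C2, C8, C5 and H5 form a ring of four atoms.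

The saddle point and the minima on both sides of it were optimised at a single level, and every other level is a single point on those geometries. What does each level give for the height of the barrier? What does each give for the reaction energy? By how much does each differ from the geometry's own level?

A convention comes before any energy: the level is B3LYP-D3(BJ)/def2-SVP in the gas phase and the energies are given in electronic energy, unless something else is named; a barrier is counted from the minimum at the reactant end of the path.

For the barriers, with the saddle point and the minima on both sides kept as optimised at B3LYP-D3(BJ)/def2-SVP, the barrier in electronic energy above the minimum at the reactant end of the path in the gas phase comes to 71.0 kcal/mol at B3LYP-D3(BJ)/def2-SVP, 72.4 kcal/mol at M06-2X/def2-TZVP and 73.0 kcal/mol at ωB97M-V/def2-TZVP.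

Now the reaction energies. At the geometry's own level the step has a 30.6 kcal/mol reaction energy in electronic energy between the minima at the two ends of the path at B3LYP-D3(BJ)/def2-SVP in the gas phase. The next level assigns it a 29.5 kcal/mol reaction energy in electronic energy between the minima at the two ends of the path at M06-2X/def2-TZVP//B3LYP-D3(BJ)/def2-SVP in the gas phase. The remaining level yields a 29.8 kcal/mol reaction energy in electronic energy between the minima at the two ends of the path at ωB97M-V/def2-TZVP//B3LYP-D3(BJ)/def2-SVP in the gas phase.

The shifts of the barrier come in the same order of levels. In electronic energy in the gas phase, the change from B3LYP-D3(BJ)/def2-SVP to M06-2X/def2-TZVP//B3LYP-D3(BJ)/def2-SVP raises the barrier, counted from the minimum at the reactant end of the path, by 1.3 kcal/mol. In electronic energy in the gas phase, the change from B3LYP-D3(BJ)/def2-SVP to ωB97M-V/def2-TZVP//B3LYP-D3(BJ)/def2-SVP raises the barrier, counted from the minimum at the reactant end of the path, by 2.0 kcal/mol.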